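Look at what the drawing gives you: `COc1cccc([C:7](=[O:3])[CH:6]=[C:8]=[O:5])c1.C[C:9]#[CH:10]>>COc1cccc(-[c:7]2[o:3][c:9](C)[cH:10][c:8](=[O:5])[cH:6]2)c1`. On the left, C7 carries the methoxyphenyl ring and the carbonyl oxygen O3, C6 bears a hydrogen, and C8 is the end carbon with O5 on it. In the alkyne, C9 carries the methyl group and C10 a hydrogen. Which bonds must form? O3-C9 and C8-C10, two new bonds. The product's ring has six atoms. The step drawn here, read from left to right, is a [4+2] cycloaddition of an alpha-oxoketene with an alkyne to a 4H-pyran-4-one. Read the product too: O3-C7 drops to a single bond, C6-C8 drops to a single bond, C9-C10 drops to a double bond, and C7-C6 rises to a double bond.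

What stays open? How high is the barrier for this step, and how far does that number differ from one level to another? The saddle point and the minima on both sides were optimised at B3LYP-D3(BJ)/def2-SVP in the gas phase, and every other level you meet here is a single point on those geometries. One convention before any number: what follows is electronic energy at B3LYP-D3(BJ)/def2-SVP in the gas phase wherever nothing else is named, with each barrier counted from the separated molecules.

What does the calculation give for the climb? It finds a barrier of 12.6 kcal/mol in electronic energy above the separated molecules at B3LYP-D3(BJ)/def2-SVP in the gas phase. Which barrier do you get from the single points? One of them gives a barrier of 20.0 kcal/mol in electronic energy above the separated molecules at M06-2X/6-311+G(d,p)//B3LYP-D3(BJ)/def2-SVP in the gas phase. The other gives a barrier of 20.4 kcal/mol in electronic energy above the separated molecules at ωB97M-V/def2-TZVP//B3LYP-D3(BJ)/def2-SVP in the gas phase.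

And the two ends of the arrow? You begin with a reaction energy of -63.0 kcal/mol in electronic energy between the separate, relaxed molecules of the two sides at B3LYP-D3(BJ)/def2-SVP in the gas phase. The single points give a reaction energy of -56.6 kcal/mol in electronic energy between the separate, relaxed molecules of the two sides at M06-2X/6-311+G(d,p)//B3LYP-D3(BJ)/def2-SVP in the gas phase and a reaction energy of -57.0 kcal/mol in electronic energy between the separate, relaxed molecules of the two sides at ωB97M-V/def2-TZVP//B3LYP-D3(BJ)/def2-SVP in the gas phase.

Now set each barrier from the single points beside the one from the geometry's own level. How large is the gap? Going from B3LYP-D3(BJ)/def2-SVP to M06-2X/6-311+G(d,p)//B3LYP-D3(BJ)/def2-SVP, in electronic energy in the gas phase, raises the barrier, counted from the separated molecules, by 7.4 kcal/mol. For the remaining level, going from B3LYP-D3(BJ)/def2-SVP to ωB97M-V/def2-TZVP//B3LYP-D3(BJ)/def2-SVP, in electronic energy in the gas phase, raises the barrier, counted from the separated molecules, by 7.7 kcal/mol.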